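In `CC[N:1]=[N+:4]=[N-:3].COC(=O)C[C:2]#[C:6]C>>CC[n:1]1[n:4][n:3][c:6](C)[c:2]1CC(=O)OC`, an ethyl group sits on N1 of the azide, N3 is the bare end of the same nitrogen chain, and N4 stands between them. The alkyne has C2 and C6 as its two triple-bonded carbons. C2 carries a methylene joined to the ester group, and C6 carries a methyl group. On the right of the drawing, N1-C2 and N3-C6 are the two new bonds, and N1, N4, N3, C6 and C2 make up a five-membered ring. The ethyl group stays on N1, the methyl group stays on C6, and the ester arm stays on C2.

As drawn, from left to right, this step is a 1,3-dipolar cycloaddition of an azide to an alkyne.

The forecaster reasoned that the methylene would insulate the ester from the triple bond. It reasoned that the ethyl group would act as a plain alkyl, neither a strong donor nor an acceptor. The forecaster concluded that a dialkyl alkyne and an alkyl azide should make a sluggish pair, with a barrier to match. The forecaster reasoned that swapping a carbon-carbon pi bond and an azide pi bond for two new sigma bonds should make the step strongly exothermic.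

How high is the climb, and where does it start? Here the level is ωB97M-V/def2-TZVP//B3LYP-D3(BJ)/def2-SVP in the gas phase, energies are told in electronic energy and a barrier is measured from the separated molecules, save where something else is named. The calculation gives a barrier that comes to 18.9 kcal/mol above the separated molecules, in electronic energy at ωB97M-V/def2-TZVP//B3LYP-D3(BJ)/def2-SVP in the gas phase. As for the height, the blind forecast of 27.0 kcal/mol for the barrier in electronic energy above the separated molecules at ωB97M-V/def2-TZVP//B3LYP-D3(BJ)/def2-SVP in the gas phase was 8.1 kcal/mol too high.

Beside it stands a barrier that comes to 25.5 kcal/mol above the complex of the two partners, in electronic energy at ωB97M-V/def2-TZVP//B3LYP-D3(BJ)/def2-SVP in the gas phase. Counted from the complex of the two partners the barrier in electronic energy at B3LYP-D3(BJ)/def2-SVP in the gas phase is 9.6 kcal/mol higher than counted from the separated molecules. One caution: in a basis of this size each partner borrows the other's basis functions once the two are close, which lowers the complex and the transition state by a few kcal/mol against the separated molecules (basis-set superposition).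

Now the choice of method. Keeping the structures of the saddle point and of the minima on both sides as B3LYP-D3(BJ)/def2-SVP gave them, the barrier in electronic energy above the separated molecules in the gas phase is 12.5 kcal/mol at B3LYP-D3(BJ)/def2-SVP, 17.3 kcal/mol at B3LYP-D3(BJ)/def2-TZVP, 22.0 kcal/mol at M06-2X/def2-TZVP, 16.9 kcal/mol at PBE0-D3(BJ)/def2-TZVP and 18.9 kcal/mol at ωB97M-V/def2-TZVP. Taking each one against the starting level, from B3LYP-D3(BJ)/def2-SVP to B3LYP-D3(BJ)/def2-TZVP//B3LYP-D3(BJ)/def2-SVP the barrier, counted from the separated molecules, rises by 4.8 kcal/mol; both barriers are in electronic energy in the gas phase. In the same way, from B3LYP-D3(BJ)/def2-SVP to PBE0-D3(BJ)/def2-TZVP//B3LYP-D3(BJ)/def2-SVP the barrier, counted from the separated molecules, rises by 4.4 kcal/mol; both barriers are in electronic energy in the gas phase. Then from B3LYP-D3(BJ)/def2-SVP to M06-2X/def2-TZVP//B3LYP-D3(BJ)/def2-SVP the barrier, counted from the separated molecules, rises by 9.5 kcal/mol; both barriers are in electronic energy in the gas phase.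

Two solvents come in last, each under two continuum models. Going from the gas phase to a conductor-like polarizable continuum model of toluene at B3LYP-D3(BJ)/def2-SVP, in electronic energy, raises the barrier, counted from the separated molecules, by 2.0 kcal/mol. Next, going from the gas phase to the SMD (solvation model based on density) continuum model of toluene at B3LYP-D3(BJ)/def2-SVP, in electronic energy, raises the barrier, counted from the separated molecules, by 1.2 kcal/mol. For the other solvent, going from the gas phase to a conductor-like polarizable continuum model of acetonitrile at B3LYP-D3(BJ)/def2-SVP, in electronic energy, raises the barrier, counted from the separated molecules, by 3.6 kcal/mol. Its second model gives this: going from the gas phase to the SMD (solvation model based on density) continuum model of acetonitrile at B3LYP-D3(BJ)/def2-SVP, in electronic energy, raises the barrier, counted from the separated molecules, by 3.0 kcal/mol.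

That leaves where the step leads. The step ends on a reaction energy of -75.5 kcal/mol between the separate, relaxed molecules of the two sides, in electronic energy at ωB97M-V/def2-TZVP//B3LYP-D3(BJ)/def2-SVP in the gas phase. The blind forecast of -55.0 kcal/mol for the reaction energy in electronic energy between the separate, relaxed molecules of the two sides at ωB97M-V/def2-TZVP//B3LYP-D3(BJ)/def2-SVP in the gas phase was 20.5 kcal/mol too high. The path shows a reaction energy of -69.5 kcal/mol between the minima at the two ends of the path, in electronic energy at ωB97M-V/def2-TZVP//B3LYP-D3(BJ)/def2-SVP in the gas phase. The same path also shows a reaction energy of -66.5 kcal/mol between the minima at the two ends of the path, in electronic energy at B3LYP-D3(BJ)/def2-SVP in the gas phase.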